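A: In `N1C[C@@H](O)c2c(NC=1)n(CCCC[C:1](C)C(O)=O)cn2.O=S(c1ccccc1)([CH:9]=[CH2:3])=O>>c1nc2c(n1CCCC[C@:1](C(=O)O)(C)[CH2:3][CH:9]S(=O)(c1ccccc1)=O)NC=NC[C@H]2O`, C1 of the substrate carries a methyl group, a carboxylic acid group and a chain of four methylene groups. C9 of the phenyl vinyl sulfone carries the sulfonyl group, and C3 is a methylene end.

B: Which bonds change?

A: C1-C3 forms, and C3-C9 drops to a single bond. The drawn structures show no bond that breaks. As drawn, C1 has three neighbours and an open valence in the substrate, and C9 has the open valence in the product.

A: What happens here is an attack of a carbon radical on an alkene that bears an acceptor group.

B: So the new bond goes to C3, the alkene carbon with no sulfonyl group on it. How far apart are C1 and C3 at the saddle?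

A: The transition state shows a C1-C3 distance of 2.17 Å in the transition state, and the product has C1-C3 of length 1.57 Å at the product end of the path.

B: And C3-C9, the alkene bond as drawn?

A: The reactant shows C3-C9 at 1.32 Å at the reactant end. The transition state shows a C3-C9 separation of 1.36 Å in the transition state, and the product has C3-C9 measuring 1.48 Å in the path's last minimum.

B: How high is the barrier?

A: For the heights, barriers start from the complex of the two partners, in gas-phase free energy (298 K and 1 atm, low modes after Grimme). A neural network potential named OrbMol v2 supplied the coordinates and energies. The calculation arrives at a barrier that comes to 11.1 kcal/mol. The barrier starts from one arrangement and conformer of the partners, and a lower one is not ruled out.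

B: And the step as a whole?

A: The step comes out with a reaction energy that comes to -6.9 kcal/mol from one end of the path to the other. The potential aims to copy ωB97M-V in def2-TZVPD.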